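Six atoms make the ring in which the bonds change, and the ethyl member displays all of them: `CC[c:4]1o[cH:7][cH:8][cH:5]1.Clc1ccccc1[CH:6]=[O:3]>>CC[C@:4]12O[C@H:7]([CH:8]=[CH:5]1)[O:3][C@@H:6]2c1ccccc1Cl`. The six are C4, C5, C8 and C7 of the furan and C6 and O3 of the aldehyde. Two new bonds close the ring: C4-C6 forms at one end and C7-O3 at the other. Inside it, C6-O3 drops to a single bond, C4-C5 and C8-C7 each drop to a single bond, and C5-C8 rises to a double bond. The furan oxygen stays bonded to C4 and C7 and ends up as a bridge across the new ring. C4 and C7 each end up with four single bonds in the product, and C7 keeps its hydrogen.

The aldehyde is `[O:3]=[CH:6]c1ccccc1Cl` in every member, its chlorine on the ring carbon next to the one that carries C6. What varies is the group on C4, and C4 is itself a reacting atom: the new bond to C6 forms right where the group sits. Besides the ethyl compound `CCc1ccco1`, the set holds the methylthio compound `CSc1ccco1`, the chloro compound `Clc1ccco1`, the bromo compound `Brc1ccco1` and the methoxy compound `COc1ccco1`. For the methoxy member the product as drawn is `CO[C@@:4]12O[C@@H:7]([CH:8]=[CH:5]1)[O:3][C@H:6]2c1ccccc1Cl`, with C4 bonded to C5, C6, the bridging oxygen and the methoxy group.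

Ring size gives me no grouping: six atoms at the transition state in all five. The atoms taking up new bonds give none either, with C4 and C7 on the furan side and C6 and O3 on the aldehyde side each time. The atom bonded to C4 does sort them. Ethyl puts a carbon there. Methoxy and methylthio put an oxygen and a sulfur, each carrying a methyl group, and differ only in that one atom. Chloro and bromo put a halogen there, with nothing further attached.

Open questions for these notes: how high is the barrier in each member, what else changes from member to member, and how far have the two new bonds come at the transition state?

Start with the height of the climb. What follows is electronic energy at ωB97M-V/def2-TZVP on geometries from B3LYP-D3(BJ)/def2-SVP in the gas phase, with each barrier counted from the separated molecules, wherever nothing else is named.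

In the calculation, the barrier in electronic energy above the separated molecules at ωB97M-V/def2-TZVP//B3LYP-D3(BJ)/def2-SVP in the gas phase for the ethyl member, 22.2 kcal/mol, is lower than that for the methylthio member, 23.7 kcal/mol. Turning to the two halogen members, the computed comparison has it that the barrier in electronic energy above the separated molecules at ωB97M-V/def2-TZVP//B3LYP-D3(BJ)/def2-SVP in the gas phase for the chloro member, 23.6 kcal/mol, and that for the bromo member, 23.6 kcal/mol, are about the same. For the remaining member the calculation gives a barrier for the methoxy member of 23.2 kcal/mol in electronic energy above the separated molecules at ωB97M-V/def2-TZVP//B3LYP-D3(BJ)/def2-SVP in the gas phase. The whole set covers a range of 1.5 kcal/mol between the lowest and the highest value of the barrier in electronic energy above the separated molecules at ωB97M-V/def2-TZVP//B3LYP-D3(BJ)/def2-SVP in the gas phase in the series.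

Now the reaction energy: how does it run across the five, and does it go along with the barrier?

In rising order of the reaction energy in electronic energy between the separate, relaxed molecules of the two sides at ωB97M-V/def2-TZVP//B3LYP-D3(BJ)/def2-SVP in the gas phase: the methoxy member, -0.2 kcal/mol; the chloro member, 1.0 kcal/mol, and the ethyl member, 1.1 kcal/mol, and the bromo member, 1.2 kcal/mol, about the same; the methylthio member, 2.4 kcal/mol.

Bond orders and charges come next: by bond order is meant the Wiberg bond order in the IAO basis, by charge the IAO charge, at B3LYP-D3(BJ)/def2-SVP. What charge sits on C4 at the transition state, the atom that holds the group?

In rising order of the charge on C4 at the transition state: the methylthio member, 0.04 e; the bromo member, 0.08 e; the chloro member, 0.13 e; the ethyl member, 0.18 e; the methoxy member, 0.35 e.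

Over on the aldehyde side, the methoxy member has 0.07 e on C6 at the transition state of the methoxy member and -0.45 e on O3. The same two atoms in the methylthio member carry 0.09 e on C6 at the transition state of the methylthio member and -0.44 e on O3.

Last question: where on the way from reactants to product does the saddle point lie, and how far has each new bond come there? The transition state is central in all five members. Bond by bond, C4-C6 has made 59% of its change in bond order at the transition state of the ethyl member, and C7-O3 has made 49% of its change in bond order. The halogens come next. C4-C6 has made 57% of its change in bond order at the transition state of the chloro member, while C7-O3 has made 49% of its change in bond order. C4-C6 has made 57% of its change in bond order at the transition state of the bromo member, while C7-O3 has made 49% of its change in bond order.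

That leaves the two groups bound through oxygen and sulfur. C4-C6 has made 55% of its change in bond order at the transition state of the methoxy member, and C7-O3 has made 52% of its change in bond order. At the transition state of the methoxy member, C4-C6 and C7-O3 are about equally far along. C4-C6 has made 55% of its change in bond order at the transition state of the methylthio member, and C7-O3 has made 55% of its change in bond order. C4-C6 and C7-O3 are about equally far along at the transition state of the methylthio member.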